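Bonds to make and break in `CC(=O)/[CH:8]=[N+:9](/C)[O-:3].CC[C:4]#[C:2]C>>CC[C:4]1=[C:2](C)[O:3][N:9](C)[C@@H:8]1C(C)=O`: C8-C4 forms between the carbon of one partner and one alkyne carbon of the other, O3-C2 forms between the oxygen of that same partner and the second alkyne carbon, and nothing has to break outright. The molecule with C8 is a nitrone. N9 carries a formal plus charge and a methyl group, O3 carries a formal minus charge, and C8 is double-bonded to N9 and bears one hydrogen and an acetyl group. The acetyl carbonyl carbon is joined directly to C8. The other molecule is an internal alkyne: C4 bears an ethyl group, C2 bears a methyl group, and neither carries a hydrogen. C8-N9 drops to a single bond, and C4-C2 goes from triple to double. New in the product: a ring of five atoms, with C8 drawn as a stereocentre, now bonded to C4 on top of N9, its hydrogen and its acetyl group, and with N9 and O3 now neutral. We have computed 57 reactions of this reaction's class ourselves and counted them into a card (a summary in numbers, counted over reactions of one class); as drawn, each of them is a 1,3-dipolar cycloaddition of a nitrone to an alkyne; all of them pair a nitrone with a disubstituted alkyne. All energies here are electronic, at ωB97M-V/def2-TZVP//B3LYP-D3(BJ)/def2-SVP in the gas phase, and a barrier is measured from the separated molecules. Eight of ten barriers of the card lie between 6.5 kcal/mol and 14.5 kcal/mol; the median is 12.0 kcal/mol. With each member left out in turn, the median of the others misses its barrier by 2.3 kcal/mol on the mean and comes within two kcal/mol for 61% of them. This reaction's own estimate, made without it, is 11.9 kcal/mol. This reaction's calculated barrier is 12.3 kcal/mol. The range of eight in ten of the card's barriers has this one inside it. The estimate missed by 0.4 kcal/mol, too low; that is smaller than the card's mean error of 2.3 kcal/mol. At the saddle point, C8-C4: between 2.07 Å and 2.28 Å in eight of ten of the card's reactions, 2.20 Å by the card's estimate, 2.20 Å in the calculation; O3-C2: between 2.02 Å and 2.32 Å in eight of ten of the card's reactions, 2.12 Å by the card's estimate, 2.09 Å in the calculation.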